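For the two reactions drawn next, what is each labelled atom in its molecule, which bonds change, and how does each computed barrier run from electronic energy to free energy?

The first reaction is `N[c:3]1[n:11][cH:5][n:1][nH:7]1>>[N+:1](#[CH:5])[NH-:7].N[C:3]#[N:11]`. Its reactant `N[c:3]1[n:11][cH:5][n:1][nH:7]1` is a five-membered ring of two carbons and three nitrogens. C3 is the ring carbon that bears the amino group, and its ring neighbours are N11 and N7. N11 is a ring nitrogen with no hydrogen, set between C3 and C5. C5 is the other ring carbon and bears one hydrogen. N1 is a ring nitrogen with no hydrogen, set between C5 and N7. N7 is the ring nitrogen that bears a hydrogen, and it is joined to C3. All five ring atoms carry a label. The amino nitrogen carries none.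

C3-N7 breaks and N11-C5 breaks, and no bond forms. The ring atoms end in two separate molecules. The product `N[C:3]#[N:11]` keeps C3, N11 and the amino group. In it C3 and N11 are drawn with a triple bond, which is a cyano group on the amino nitrogen. The product `[N+:1](#[CH:5])[NH-:7]` keeps C5, N1 and N7 in a chain. C5, still with its hydrogen, is drawn triply bonded to N1. N1 carries a formal positive charge, and N7, still with its hydrogen, carries a formal negative charge. Neither charge is drawn in the reactant.

The second reaction is `C=[C:2]1C[CH:10]=[N:12][N:14]=[C:6]1C>>C=[C:2]1C[CH:10]1[N:12]=[N+:14]=[C-:6]C`. Its reactant `C=[C:2]1C[CH:10]=[N:12][N:14]=[C:6]1C` is a six-membered ring of four carbons and two nitrogens. C2 is the ring carbon that bears the exocyclic methylene group. In the ring it is joined to an unlabelled methylene carbon and to C6. C10 is the other neighbour of that ring methylene carbon; it bears one hydrogen and is drawn doubly bonded to N12. N12 and N14 are the two ring nitrogens, joined by a single bond. N14 is drawn doubly bonded to C6. C6 bears a methyl group and is joined to C2.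

C2-C10 forms and C6-C2 breaks, one bond each. C10-N12 drops to a single bond, and N14-N12 rises to a double bond. The link between C6 and N14 is drawn double on both sides of the arrow. The product `C=[C:2]1C[CH:10]1[N:12]=[N+:14]=[C-:6]C` is one molecule. It holds a three-membered ring made of C2, the unlabelled methylene carbon and C10, and C2 keeps its exocyclic methylene group. C10 now bears a chain that runs through N12, N14 and C6 to the methyl group. N14 carries a formal positive charge and C6 a formal negative one, and neither is drawn in the reactant.

Read side by side, both reactants are uncharged rings with two nitrogens next to each other, and each reaction has five labelled atoms. Both give a product in which a nitrogen with a formal positive charge stands next to an atom with a formal negative charge. The drawings also differ in many places. One ring has five members and the other six. One reactant bears an amino group and a hydrogen on a ring nitrogen, while the other bears a methyl group and an exocyclic methylene group. In one reaction bonds break and none forms; in the other one bond forms and one breaks, and a three-membered ring stands at the end. The negative formal charge ends on a nitrogen in one product and on a carbon in the other.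

On the counts of molecules and on the hydrogens, the first reaction turns one molecule into two, the second reaction one into one; in neither is a hydrogen among the atoms whose bonds form or break.

All barriers here stand at ωB97M-V/def2-TZVP on geometries from B3LYP-D3(BJ)/def2-SVP in the gas phase; each barrier is counted from the minimum at the reactant end of the path. The frequencies at B3LYP-D3(BJ)/def2-SVP give the zero-point and thermal terms; the temperature is 298.15 K. The first reaction's barrier in kcal/mol: electronic energy 95.1; with zero-point energy 89.8; enthalpy 90.9; free energy (harmonic, 1 atm) 88.7; free energy (low modes after Grimme, 1 M) 88.7. The barrier of the second reaction, kind by kind, in kcal/mol: 90.8 (electronic energy), 87.8 (with zero-point energy), 88.1 (enthalpy), 87.6 (free energy, harmonic, 1 atm), 87.5 (free energy, low modes after Grimme, 1 M).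

What does the zero-point energy do to each barrier? In the calculation, adding zero-point energy moves the first reaction's barrier by -5.3 kcal/mol and the second reaction's by -3.0 kcal/mol: the first reaction's step is the lower by 2.3 kcal/mol. What comes with the step from enthalpy to free energy? Here going from enthalpy to free energy (harmonic, 1 atm) moves the second reaction's barrier by -0.5 kcal/mol and the first reaction's by -2.2 kcal/mol: the second reaction's step is the higher by 1.7 kcal/mol. Moving the standard state from 1 atm to 1 M leaves both free-energy barriers as they are: in each reaction one species goes in and one saddle point comes out.

Where do the two zero-point steps stand among other computed reactions of their kinds? Among the 1,588 computed reactions in which one molecule ends as more the zero-point step has a median of -4.2 kcal/mol and its first and last tenth at -6.1 kcal/mol and -2.3 kcal/mol: the first reaction's, -5.3 kcal/mol, lies between these two tenths. -3.0 kcal/mol is the second reaction's zero-point step; the 5,363 computed reactions in which one molecule stays one have a median of -2.2 kcal/mol, with the first tenth at -3.9 kcal/mol and the last at -0.9 kcal/mol: it lies between the two tenths.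

How do the two barriers stand to each other at the two ends of the series? By the computed values, in electronic energy the first reaction's barrier is the higher by 4.3 kcal/mol, in free energy (low modes after Grimme, 1 M) by 1.2 kcal/mol: the gap has shrunk by 3.1 kcal/mol. How often does a pair of this kind show such zero-point steps? As in 66 of 100 pairs of this kind, the reaction whose molecule ends as more has the lower zero-point step.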